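Student: What does the path look like for this step, `C/[N:9]=[C:7](C)/[CH:1]=[C:3](/c1ccco1)[CH3:6]>>C[NH:9]/[C:7](C)=[CH:1]\[C:3](c1ccco1)=[CH2:6]`, and how high is its barrier?

Tutor: Let us go slowly and begin with what the drawing tells us. C3 carries three things: the furyl ring, the methyl carbon C6 and the double bond to C1. C1 is a plain chain carbon with a single hydrogen, and it links C3 to C7. C7 carries a second methyl group and the double bond to N9, and N9 carries a third methyl group. The hydrogen to follow is H6, which sits on C6 on the left of the arrow and on N9 on the right. So H6-C6 breaks and H6-N9 forms. As drawn, C6-C3 and C1-C7 each rise to a double bond, while C3-C1 and C7-N9 each drop to a single bond.

As drawn, from left to right, this step is a [1,5] sigmatropic shift of hydrogen from a methyl group, cis to the imine carbon and facing the lone pair of nitrogen, to the nitrogen of a 1-azadiene, giving a dienamine.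

Before any calculation, one can reason from these structures alone, as a forecaster did. The forecaster reasoned that the energy change should be roughly neutral, so the transition state should be central. It argued that breaking and forming belong to one cyclic reorganisation of electrons, so the two bonds should change together. The forecaster also expected a single smooth stage with no hidden intermediate. The forecaster thought that the lone pair on nitrogen should lower the barrier somewhat, and it guessed a height typical of concerted hydrogen shifts ending on nitrogen.

Now to the calculation, which needs two conventions. Unless something else is named, barriers are counted from the minimum at the reactant end of the path and given in electronic energy, in the gas phase, at B3LYP-D3(BJ)/def2-SVP. Also, by bond order is meant the Wiberg bond order in the IAO basis, by charge the IAO charge.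

Walk the path from the reactant end, and watch H6 and its distances to C6 and N9. Once 8% of the stretch of the path in which the bonds change lies behind, the electronic energy at B3LYP-D3(BJ)/def2-SVP in the gas phase has come to 8.4 kcal/mol above the minimum at the reactant end of the path; H6-N9 measures 1.90 Å (bond order 0.06), H6-C6 measures 1.10 Å (0.88).

Where does the transition state lie? 47% of the stretch of the path in which the bonds change lies before the transition state. For the height of that saddle point, the calculation gives a barrier of 26.7 kcal/mol in electronic energy above the minimum at the reactant end of the path at ωB97M-V/def2-TZVP//B3LYP-D3(BJ)/def2-SVP in the gas phase. Beside it stands a barrier of 22.7 kcal/mol in electronic energy above the minimum at the reactant end of the path at B3LYP-D3(BJ)/def2-SVP in the gas phase. The blind forecast of 33.0 kcal/mol for the barrier in electronic energy above the minimum at the reactant end of the path at B3LYP-D3(BJ)/def2-SVP in the gas phase was 10.3 kcal/mol too high.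

Turning to the place of the saddle point, the blind forecast that the transition state would be central holds: at the transition state the two forming and breaking bonds stand, on average, at 52% of their change in bond order; under 40% counts as early and over 60% as late, so it is central; the per cent of the stretch measures something else, the place on the way.

Do H6-C6 and H6-N9 change together or one after the other? The blind forecast that the two bonds would change together along the path is left without a verdict here. Each bond has its own mark on the stretch: H6-N9 reaches half of its change at 47% of the stretch of the path in which the bonds change, and H6-C6 reaches half of its change at 46% of that stretch.

Now the shape of the whole path. The blind forecast that the path would run in one stage holds: along the path the bonds change in one stage.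

Look once more at H6, C6 and N9. Once 99% of the stretch of the path in which the bonds change lies behind, the electronic energy at B3LYP-D3(BJ)/def2-SVP in the gas phase has come to 8.9 kcal/mol above the minimum at the reactant end of the path; H6-N9 measures 1.02 Å (bond order 0.83), H6-C6 measures 1.92 Å (0.06).

From the point at 99% of that stretch the energy has 5.1 kcal/mol yet to fall to the minimum at the product end of the path. The step as a whole has a 3.8 kcal/mol reaction energy in electronic energy between the minima at the two ends of the path at B3LYP-D3(BJ)/def2-SVP in the gas phase.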